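The bonds to make and break sit in this drawing: `Cc1cc[n:2][c:3]([N:1]=[N+:4]=[N-:9])c1>>Cc1cc[n:2]2[c:3](c1)[n:1][n:4][n:9]2`. N2-N9 forms, and nothing breaks outright. C3-N1 gains double-bond character and N4-N9 gives up bond order in the same step. What ring do you get? The product `Cc1ccn2nnnc2c1` carries a new five-membered ring of four nitrogens and one carbon, beside the six-membered ring that holds the methyl group. As drawn, from left to right, this step is an azide-tetrazole ring closure.

So how high is the barrier of this step? You will hear several numbers quoted for one saddle point. Which kind of energy are you reading, and from which zero is it counted?

Before any number, you need the convention. Energies are given in electronic energy at ωB97M-V/def2-TZVP//B3LYP-D3(BJ)/def2-SVP in the gas phase, unless something else is named, and a barrier is counted from the reactant at its lowest located minimum. On that footing the saddle point has a 19.8 kcal/mol barrier in electronic energy above the reactant at its lowest located minimum at ωB97M-V/def2-TZVP//B3LYP-D3(BJ)/def2-SVP in the gas phase.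

Now walk through the kinds of energy in turn. What does zero-point energy do? Going from electronic energy to electronic energy with zero-point energy at B3LYP-D3(BJ)/def2-SVP in the gas phase moves the barrier, counted from the reactant at its lowest located minimum, by 0.5 kcal/mol, which counts as about the same. With that term included, the figure for this saddle point is a 19.3 kcal/mol barrier in electronic energy with zero-point energy above the reactant at its lowest located minimum at ωB97M-V/def2-TZVP//B3LYP-D3(BJ)/def2-SVP in the gas phase. And enthalpy? Going from electronic energy to enthalpy at B3LYP-D3(BJ)/def2-SVP in the gas phase lowers the barrier, counted from the reactant at its lowest located minimum, by 1.1 kcal/mol. The climb in that kind of energy comes to an 18.7 kcal/mol barrier in enthalpy above the reactant at its lowest located minimum at ωB97M-V/def2-TZVP//B3LYP-D3(BJ)/def2-SVP in the gas phase.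

Next comes a 20.4 kcal/mol barrier in free energy (harmonic, 1 atm) above the reactant at its lowest located minimum at ωB97M-V/def2-TZVP//B3LYP-D3(BJ)/def2-SVP in the gas phase. Going from electronic energy to free energy (harmonic, 1 atm) at B3LYP-D3(BJ)/def2-SVP in the gas phase moves the barrier, counted from the reactant at its lowest located minimum, by 0.6 kcal/mol, which counts as about the same. How do the low modes enter? Their treatment gives a 20.1 kcal/mol barrier in free energy (low modes after Grimme, 1 atm) above the reactant at its lowest located minimum at ωB97M-V/def2-TZVP//B3LYP-D3(BJ)/def2-SVP in the gas phase. Going from electronic energy to free energy (low modes after Grimme, 1 atm) at B3LYP-D3(BJ)/def2-SVP in the gas phase moves the barrier, counted from the reactant at its lowest located minimum, by 0.3 kcal/mol, which counts as about the same.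

What about the standard state? A standard state names the concentration of dissolved species to which a free energy refers. With that reference the step has a 20.4 kcal/mol barrier in free energy (harmonic, 1 M) above the reactant at its lowest located minimum at ωB97M-V/def2-TZVP//B3LYP-D3(BJ)/def2-SVP in the gas phase. The other treatment of the low modes gives a 20.1 kcal/mol barrier in free energy (low modes after Grimme, 1 M) above the reactant at its lowest located minimum at ωB97M-V/def2-TZVP//B3LYP-D3(BJ)/def2-SVP in the gas phase.

Where does the count start? This step has one reactant molecule, `Cc1ccnc(N=[N+]=[N-])c1`, so no complex of two partners enters. You count from that molecule at its lowest located minimum, as above. The minimum at the reactant end of the path is a starting point of its own, and from it you read a 19.8 kcal/mol barrier in electronic energy above the minimum at the reactant end of the path at ωB97M-V/def2-TZVP//B3LYP-D3(BJ)/def2-SVP in the gas phase.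

Where does the step lead? The step has a reaction energy of -4.7 kcal/mol in electronic energy between the minima at the two ends of the path at ωB97M-V/def2-TZVP//B3LYP-D3(BJ)/def2-SVP in the gas phase. It also has a reaction energy of 1.0 kcal/mol in electronic energy between the minima at the two ends of the path at B3LYP-D3(BJ)/def2-SVP in the gas phase.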